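Two bonds to track in `Cn1ccnc1NC(c1c[n:9]c2c(c1O)cccc2C(F)(F)F)=O.[CH3:3][Br:8]>>O=C(c1c(c2cccc(c2[n+:9](c1)[CH3:3])C(F)(F)F)O)Nc1nccn1C.[Br-:8]`: N9-C3 forms and C3-Br8 breaks. The step is a substitution of halide by the ring nitrogen of a pyridine-type ring. Reading the drawing: in the substrate, N9 sits in the fused ring system and is bonded to two ring carbons. In the product it has a third bond, to C3, and a formal positive charge. Br8 appears as bromide with a formal negative charge. C3 holds three hydrogens on both sides. The trifluoromethyl group, the hydroxyl group and the amide link are unchanged. Two neutral partners on the left, a cation and an anion on the right.

Now, what is "the barrier" of this step? How high is the saddle point, which kind of energy does the number belong to, and what is the zero? Does the number change when either choice changes?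

For these notes, values are gas-phase electronic energy, counted from the separated molecules, unless noted. OrbMol v2 (a neural network potential) provided both geometries and energies. Here this step has a 38.4 kcal/mol barrier in electronic energy above the isolated molecules. The barrier belongs to one starting conformer.

Kind of energy next. Treating low modes after Grimme means that each vibration's entropy lies between that of a harmonic oscillator and that of a free rotor, the softer the vibration the closer to the rotor, while zero-point energy and enthalpy stay harmonic. Going to free energy, the same saddle point carries a 51.1 kcal/mol barrier in free energy (298 K and 1 atm, low modes treated after Grimme) above the separated molecules. The barrier counted from the isolated molecules rises by 12.7 kcal/mol once free energy replaces electronic energy.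

Then the zero. Two partners give two zeros to choose between: the molecules apart, or the two of them gathered as one unit. For the second zero, this step has a 45.6 kcal/mol barrier in electronic energy above the complex of the two partners. Counting from the complex of the two partners instead of the separate molecules puts 7.2 kcal/mol on the electronic barrier. On the free-energy side the figure is a 47.0 kcal/mol barrier in free energy above the complex of both partners. The potential was trained to match ωB97M-V in def2-TZVPD.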